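Start with what surrounds the reacting atoms. In `C=[C:6]=[C:7](O)[CH2:1]O` the carbon C1 carries a hydroxyl group and the hydrogen H1, and it is joined to C7, which bears a second hydroxyl group. C7 is one end of an allene; C6 is the middle carbon of that allene and holds a terminal methylene on its other side. The partner `[CH2:3]=[CH2:8]` is plain ethylene, with only hydrogens on C3 and C8.

The product `C=[C:6](/[C:7](O)=[CH:1]\O)[CH2:8][CH3:3]` tells which bonds have to change. C8-C6 forms and C3-H1 forms, while C1-H1 breaks. C7-C1 rises to a double bond, C7-C6 drops to a single bond, and C8-C3 drops to a single bond. The hydrogen ends up on the outer carbon of a new ethyl group at C6, and both hydroxyl groups now sit on one double bond. At the saddle point the reacting atoms C1, H1, C3, C8, C6 and C7 form a ring of six atoms.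

The geometries were optimised at B3LYP-D3(BJ)/def2-SVP in the gas phase. How high is the climb from the two free molecules, and how much does the number move when the same structures are evaluated at the other two levels?

A word on conventions comes before any energy: what follows is electronic energy at B3LYP-D3(BJ)/def2-SVP in the gas phase wherever nothing else is named, with each barrier counted from the separated molecules.

The shifts come next. According to the calculation, going from B3LYP-D3(BJ)/def2-SVP to B3LYP/def2-SVP//B3LYP-D3(BJ)/def2-SVP, in electronic energy in the gas phase, raises the barrier, counted from the separated molecules, by 6.2 kcal/mol. For the other level, the calculation gives that going from B3LYP-D3(BJ)/def2-SVP to M06-2X/def2-TZVP//B3LYP-D3(BJ)/def2-SVP, in electronic energy in the gas phase, raises the barrier, counted from the separated molecules, by 7.6 kcal/mol.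

Now the barriers themselves, level by level. The calculation gives that, with the saddle point and the minima on both sides kept as optimised at B3LYP-D3(BJ)/def2-SVP, the barrier in electronic energy above the separated molecules in the gas phase comes to 23.3 kcal/mol at B3LYP-D3(BJ)/def2-SVP, 29.5 kcal/mol at B3LYP/def2-SVP and 30.9 kcal/mol at M06-2X/def2-TZVP.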